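`CO[C:3]1=[C:5](C(F)(F)F)[CH2:7][N:2]=[N:6][CH2:1]1`

Let us fix our eyes on one position, the group on C5, and on the five groups tried there: trifluoromethyl, acetoxy, acetoxymethyl, chloro and formyl. Everything else stays the same from member to member. Take the trifluoromethyl member as your model, `COC1=C(C(F)(F)F)CN=NC1`, and read its reaction with the atoms labelled: `CO[C:3]1=[C:5](C(F)(F)F)[CH2:7][N:2]=[N:6][CH2:1]1>>CO[C:3]([C:5](C(F)(F)F)=[CH2:7])=[CH2:1].[N:2]#[N:6]`.

What do you see? The drawn molecule has a six-membered ring of four carbon atoms and two nitrogen atoms, and those two nitrogen atoms stand side by side, joined by a double bond. A methoxy group stands on C3 in every member. Which bonds have to go? Two bonds break, C7-N2 and C1-N6, and the two nitrogen atoms leave as `N#N`. Now look at the carbon skeleton. C7-C5 rises to a double bond. C3-C1 rises to a double bond. C5-C3 drops to a single bond. What stays behind is the open-chain diene `[CH2:1]=[C:3](OC)[C:5](=[CH2:7])C(F)(F)F`, with the methoxy group still on C3 and the varied group still on C5.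

Where does that group sit relative to all this? C5 is bonded directly to C7, the carbon that gives up N2, and it reaches C1 only through C3. So the varied group stands on the carbon skeleton that is being rearranged, right beside one of the two breaking bonds.

How can you sort the five as drawn? Ask which atom is bonded to C5. In the trifluoromethyl, acetoxymethyl and formyl members it is a carbon atom. The formyl member, `CO[C:3]1=[C:5](C=O)[CH2:7][N:2]=[N:6][CH2:1]1`, has a carbon-oxygen double bond one atom away from C5. The acetoxy member, `CO[C:3]1=[C:5](OC(C)=O)[CH2:7][N:2]=[N:6][CH2:1]1`, binds through oxygen, and the acetoxymethyl member, `CO[C:3]1=[C:5](COC(C)=O)[CH2:7][N:2]=[N:6][CH2:1]1`, carries the same ester group with a methylene unit between it and C5. The chloro member, `COC1=C(Cl)CN=NC1`, binds through chlorine.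

Three questions are open. How high is the climb in each member? How far have the breaking bonds come at the saddle point? And what else changes from member to member along with the barrier?

What follows is electronic energy at ωB97M-V/def2-TZVP on geometries from B3LYP-D3(BJ)/def2-SVP in the gas phase wherever nothing else is named, with each barrier counted from the reactant at its lowest located minimum.

Start with two groups side by side: the barrier in electronic energy above the reactant at its lowest located minimum at ωB97M-V/def2-TZVP//B3LYP-D3(BJ)/def2-SVP in the gas phase for the trifluoromethyl member, 12.1 kcal/mol, is lower than that for the acetoxy member, 13.7 kcal/mol. Now take the chloro and formyl groups, where the barrier in electronic energy above the reactant at its lowest located minimum at ωB97M-V/def2-TZVP//B3LYP-D3(BJ)/def2-SVP in the gas phase for the chloro member, 13.0 kcal/mol, and that for the formyl member, 13.1 kcal/mol, are about the same. What about the acetoxymethyl group? The calculation gives a barrier of 14.2 kcal/mol in electronic energy above the reactant at its lowest located minimum at ωB97M-V/def2-TZVP//B3LYP-D3(BJ)/def2-SVP in the gas phase for the acetoxymethyl member. Across the five groups on C5, you are looking at a range of 2.1 kcal/mol between the lowest and the highest value of the barrier in electronic energy above the reactant at its lowest located minimum at ωB97M-V/def2-TZVP//B3LYP-D3(BJ)/def2-SVP in the gas phase in the series.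

Next, the saddle point itself, and a word on the measures: bond orders are Wiberg bond orders in the IAO basis and charges are IAO charges, at B3LYP-D3(BJ)/def2-SVP. Where on the path does it stand? The transition state is early in all five members. Take C1-N6 and its progress: in rising order of the share of its change in bond order that C1-N6 has made at the transition state: the acetoxy member, 38%, and the acetoxymethyl member, 40%, and the chloro member, 41%, and the trifluoromethyl member, 42%, about the same; the formyl member, 48%. And the other breaking bond? C7-N2 stands at 28% of its change in bond order at the transition state of the formyl member, C7-N2 stands at 32% of its change in bond order at the transition state of the trifluoromethyl member and C7-N2 stands at 33% of its change in bond order at the transition state of the acetoxy member. Likewise, C7-N2 stands at 35% of its change in bond order at the transition state of the chloro member and C7-N2 stands at 35% of its change in bond order at the transition state of the acetoxymethyl member. Look at the acetoxy member by itself: at the transition state of the acetoxy member, C1-N6 and C7-N2 are about equally far along.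

What charge does C1, the carbon that gives up N6, carry at the saddle point? The calculation has a charge of -0.31 e on C1 at the transition state of the formyl member and a charge of -0.29 e on C1 at the transition state of the trifluoromethyl member. Beside these stand a charge of -0.27 e on C1 at the transition state of the chloro member, a charge of -0.27 e on C1 at the transition state of the acetoxy member and a charge of -0.27 e on C1 at the transition state of the acetoxymethyl member.

Now step back from the saddle point to the whole change, from the ring to the diene and the departed nitrogen. What does each member's reaction energy come to? In rising order of the reaction energy in electronic energy between the separate, relaxed molecules of the two sides at ωB97M-V/def2-TZVP//B3LYP-D3(BJ)/def2-SVP in the gas phase: the chloro member, -41.5 kcal/mol, and the trifluoromethyl member, -40.5 kcal/mol, about the same; the acetoxy member, -39.4 kcal/mol, and the acetoxymethyl member, -38.6 kcal/mol, about the same; the formyl member, -37.3 kcal/mol.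

Does the reaction energy go along with the barrier here?

Among the five members, in three of the four pairs that differ in both, the lower barrier in electronic energy above the reactant at its lowest located minimum at ωB97M-V/def2-TZVP//B3LYP-D3(BJ)/def2-SVP in the gas phase goes with the lower reaction energy between the separate, relaxed molecules of the two sides, in the other one with the higher.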